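The discussion begins with the ring itself. The reactant `C[C@@H:6]1[CH:8]=[C:9](Oc2ccccc2)[CH2:7][S:3]1(=O)=O` is a five-membered ring. S3 carries two oxygens and is bonded to C6 and C7. C6 bears a methyl group and one hydrogen, and C7 is a methylene with no further substituent. The ring double bond joins C8 to C9, and the phenoxy group sits on C9, next to C7. The reaction as drawn is `C[C@@H:6]1[CH:8]=[C:9](Oc2ccccc2)[CH2:7][S:3]1(=O)=O>>C/[CH:6]=[CH:8]\[C:9](Oc1ccccc1)=[CH2:7].O=[S:3]=O`.

The step drawn here, read from left to right, is a cheletropic loss of sulfur dioxide from a 3-sulfolene to a diene.

On the drawn structures, C6-S3 and C7-S3 break, and S3 departs with both of its oxygens as `O=S=O`. C6-C8 and C9-C7 rise to double bonds, and C8-C9 drops to a single bond, which gives `C=C(/C=C\C)Oc1ccccc1`.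

The forecaster reasoned that both bonds should break at the one sulfur in a single symmetry-allowed event. That would give one transition state and a path of one stage. The forecaster reasoned that C6-S3 should be the weaker bond and should change before C7-S3. It reasoned that the methyl and phenoxy groups should stabilise the transition state and should bring the barrier down. It also reasoned that a modest energy change between the two ends should make the transition state central.

For the path itself, energies are given in electronic energy at B3LYP-D3(BJ)/def2-SVP in the gas phase, unless something else is named, and a barrier is counted from the minimum at the reactant end of the path, and by bond order is meant the Wiberg bond order in the IAO basis.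

At S3 the bonds to watch are C6-S3 and C7-S3: 23% into the stretch of the path in which the bonds change, the electronic energy at B3LYP-D3(BJ)/def2-SVP in the gas phase stands at 13.8 kcal/mol above the minimum at the reactant end of the path; C6-S3 is 2.17 Å long (bond order 0.53), C7-S3 is 1.94 Å long (0.66).

Where does the transition state lie?

The transition state comes at 51% of the stretch of the path in which the bonds change.

The blind forecast that the transition state would be central holds: judged by how far the bond changes have come, the transition state is central.

In the calculation the saddle point carries a barrier in electronic energy above the minimum at the reactant end of the path at B3LYP-D3(BJ)/def2-SVP in the gas phase that comes to 20.6 kcal/mol. Beside it the calculation places a barrier in electronic energy above the minimum at the reactant end of the path at ωB97M-V/def2-TZVP//B3LYP-D3(BJ)/def2-SVP in the gas phase that comes to 35.6 kcal/mol. Concerning the height of the saddle point, the blind forecast of 30.0 kcal/mol for the barrier in electronic energy above the minimum at the reactant end of the path at B3LYP-D3(BJ)/def2-SVP in the gas phase lies 9.4 kcal/mol over the calculated value.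

Do C6-S3 and C7-S3 change together or one after the other?

C6-S3 is half changed at 40% of the stretch of the path in which the bonds change, and C7-S3 is half changed at 55% of that stretch.

The blind forecast that C6-S3 would change before C7-S3 along the path has the numbers leaning in its favour: they put C6-S3 ahead, though not by enough on every measure for a firm call. As to the form of the path, the forecast that the path would run in one stage holds: the path has a single stage.

Turning to C6-S3 and C7-S3 once more, 100% into the stretch of the path in which the bonds change, the electronic energy at B3LYP-D3(BJ)/def2-SVP in the gas phase stands at 9.1 kcal/mol above the minimum at the reactant end of the path; C6-S3 is 2.97 Å long (bond order 0.03), C7-S3 is 2.67 Å long (0.11).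

At 100% of that stretch the path is not yet at its end: the energy there lies 6.2 kcal/mol above the minimum at the product end of the path.

The calculation gives a reaction energy of 2.9 kcal/mol in electronic energy between the minima at the two ends of the path at B3LYP-D3(BJ)/def2-SVP in the gas phase. This step's reaction energy is better taken from ωB97M-V/def2-TZVP, which on the same geometries gives +16.5 kcal/mol.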